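`Clc1cccc([C@H:3]([O:5][CH:7]=[CH2:1])[CH:2]=[CH2:6])c1`

Two bonds carry the skeletal change: C1-C6 forms and O5-C3 breaks. The starting material `Clc1cccc([C@H:3]([O:5][CH:7]=[CH2:1])[CH:2]=[CH2:6])c1` is an ether in which O5 links two unsaturated fragments. On one side O5 is bonded to C7, and C7 is doubly bonded to the terminal methylene C1. On the other side O5 is bonded to C3, the stereocentre that also bears the chlorophenyl ring and the vinyl group made of C2 and C6. In the product `Clc1cccc(/[CH:3]=[CH:2]/[CH2:6][CH2:1][CH:7]=[O:5])c1` the two terminal carbons are joined, the oxygen has left C3, and the remaining four bonds of the chain have exchanged their character. C7-O5 rises to a double bond, giving an aldehyde. C3-C2 rises to a double bond that now stands next to the aryl ring. C1-C7 drops to a single bond. C2-C6 drops to a single bond. Counting round the atoms C1, C7, O5, C3, C2 and C6 gives a ring of six reacting atoms at the transition state, and its computed shape is a chair.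

The drawn structures leave several matters open. Does the rearrangement pass through an intermediate? Where on the path does the transition state lie? Do the two skeletal bonds change together or one after the other? How high is the barrier?

Two conventions are needed to follow the path: bond orders are Wiberg bond orders in the IAO basis and charges are IAO charges; energies are given in electronic energy at B3LYP-D3(BJ)/def2-SVP in the gas phase, unless something else is named, and a barrier is counted from the minimum at the reactant end of the path.

The place to begin is the reactant end, where the quantities to inspect are the gap between the two methylene carbons and the state of the ether linkage at the stereocentre. In the calculation, 4% into the stretch of the path in which the bonds change, the electronic energy at B3LYP-D3(BJ)/def2-SVP in the gas phase stands at 11.0 kcal/mol above the minimum at the reactant end of the path; C1-C6 is 2.85 Å long (bond order 0.03), O5-C3 is 1.48 Å long (0.86).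

The next thing to look for is the top of the profile and its location. Here the transition state lies at 42% of the stretch of the path in which the bonds change, and judged by how far the bond changes have come, the transition state is central. The climb to this point comes out as a barrier of 22.8 kcal/mol in electronic energy above the minimum at the reactant end of the path at B3LYP-D3(BJ)/def2-SVP in the gas phase. A single-point energy on the same geometry yields a barrier of 29.0 kcal/mol in electronic energy above the minimum at the reactant end of the path at ωB97M-V/def2-TZVP//B3LYP-D3(BJ)/def2-SVP in the gas phase.

With the summit located, the question of intermediates can be taken up: the path runs in one stage. The question of sequence is then a matter of how the two skeletal bonds share this passage. According to the computed bond orders, along the path O5-C3 changes before C1-C6. Each bond has its own midpoint: O5-C3 is half changed at 37% of the stretch of the path in which the bonds change, whereas C1-C6 is half changed at 61% of that stretch.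

What remains is the product end, where the carbon chain of the aldehyde and the separation of the oxygen from its former partner are the features to examine. The optimised path ends as follows: 100% into the stretch of the path in which the bonds change, the electronic energy at B3LYP-D3(BJ)/def2-SVP in the gas phase stands at 8.7 kcal/mol below the minimum at the reactant end of the path; C1-C6 is 1.63 Å long (bond order 0.92), O5-C3 is 2.43 Å long (0.03).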